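The forecaster reasoned that a carboxyl carbon would be handed from one terminus of a three-carbon allylic unit to the other in one movement. Let us put the structures on the board beside that thought. The reactant is `C/[CH:7]=[C:2](/O)[C@@H:3](O)[C:4](=O)O` and the product is `C[C@H:7]([C:4](=O)O)/[C:2](O)=[CH:3]\O`. In the reactant, C4 is the carboxyl carbon and sits on C3, which also bears a hydroxyl group. C2 bears the other hydroxyl group and is doubly bonded to C7, the carbon that carries the methyl group. In the product, C4 sits on C7. Between the two pictures C3-C4 breaks and C4-C7 forms. C2-C7 drops to a single bond, and C3-C2 rises to a double bond. The four reacting atoms C4, C7, C2 and C3 make a ring of four at the saddle point.

Now the rest of the forecast. The forecaster argued that the migrating carbon would have to keep partial bonding to both termini at once in that four-membered arrangement. It reasoned that a flat carboxyl carbon, tied up with its two oxygens, should be a poor migrating group. The forecaster thought that the hydroxyl groups on C2 and C3 might help somewhat by pushing electron density into the allyl fragment. On balance it expected a barrier typical of a thermally difficult shift. The forecaster judged the two sides to be about equal in stability, and it expected from this a roughly symmetric, central transition state. Both changing bonds to C4 should then be stretched to similar lengths, with the forming one expected to be slightly the longer.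

We turn to the geometry at the saddle point, where the calculation gives C4-C7 at 2.01 Å and C3-C4 at 1.98 Å at the transition state. For anything beyond lengths we need a convention: the charges are IAO charges and the bond orders are of Wiberg's kind, in the IAO basis, at B3LYP-D3(BJ)/def2-SVP on the data set's geometries. With that in hand, the calculation gives C4-C7 with a bond order of 0.42 at the transition state and C3-C4 with a bond order of 0.43. On how much of its change each has made: C4-C7 has made 44% of its change in bond order, and C3-C4 has made 54% of its change in bond order. For the pair we write down that on average the two forming and breaking bonds stand at 49% of their change in bond order. The allylic frame shows C3-C2 with a bond order of 1.14 and C2-C7 with a bond order of 1.20. The calculation also gives a synchronicity of 0.89 at the transition state. For the charges we note C4 with a charge of 0.49 e at the transition state, C3 with a charge of -0.05 e and C7 with a charge of -0.23 e.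

Next we ask how high the saddle point stands, and for that we fix the terms: what follows is electronic energy at B3LYP-D3/TZVP in the gas phase wherever nothing else is named, with each barrier counted from the reactant as the data set optimised it on its own. The saddle point and the energies, at B3LYP-D3/TZVP, come from the RGD1 data set, which assigned the saddle point to this reaction with a trained classifier and reports no path followed from it at a DFT level; ours, on the data set's geometries, are the bond orders and charges, at B3LYP-D3(BJ)/def2-SVP. The calculation gives a barrier in electronic energy at B3LYP-D3/TZVP in the gas phase (above the reactant as the data set optimised it on its own) that comes to 72.4 kcal/mol. For the balance of the two sides it gives a reaction energy in electronic energy at B3LYP-D3/TZVP in the gas phase (between the molecules of the two sides, each as the data set optimised it on its own) that comes to -0.3 kcal/mol. For the way back it gives a 72.7 kcal/mol reverse barrier in electronic energy at B3LYP-D3/TZVP in the gas phase (above the product as the data set optimised it on its own).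

Now we go through the forecast item by item. On the forming bond: the blind forecast of 2.25 Å for C4-C7 at the transition state was 0.24 Å too long. On the breaking bond: the forecast of 2.15 Å for C3-C4 was 0.17 Å too long. On the look of the saddle point: the blind forecast that the transition state would be central holds: the transition state is central. On the height: the blind forecast of 48.0 kcal/mol for the barrier in electronic energy at B3LYP-D3/TZVP in the gas phase (above the reactant as the data set optimised it on its own) was 24.4 kcal/mol too low.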